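Student: When somebody quotes "the barrier" for this cycloaddition, which number do they mean?

Tutor: Start with the two molecules as drawn. The first, `Cl[c:6]1o[cH:4][cH:9][cH:2]1`, is a five-membered ring with one oxygen; C6 carries the chlorine, C4 carries a hydrogen, and both are joined to the ring oxygen. The second, `COC(=O)[C:1](Br)=[CH2:3]`, has a double bond C3-C1; C1 bears the bromine and the ester group, and C3 is a plain methylene end. In the product `COC(=O)[C@:1]1(Br)[C@H:4]2O[C@:6](Cl)([CH:2]=[CH:9]2)[CH2:3]1` two bonds are new: C6-C3 forms and C4-C1 forms. C6-C2 drops to a single bond, C9-C4 drops to a single bond, C3-C1 drops to a single bond, and C2-C9 rises to a double bond. At the transition state the reacting atoms make a ring of six, in the endo arrangement, with the ester carbonyl group s-cis to the C3-C1 double bond.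

From the structures alone, a forecaster expected the cyclic diene to be reluctant, since it would give up the special stabilisation of its ring. It reasoned that the ester group on the other partner should soften that cost. For the reaction energy, the forecaster argued that the gain from the new single bonds would be offset by the stabilisation given up. It thought the halogens at the new quaternary carbons would reduce the driving force further.

Now the numbers need a convention: barriers are counted from the separated molecules; unless something else is named they are given in electronic energy, in the gas phase, at ωB97M-V/def2-TZVP//B3LYP-D3(BJ)/def2-SVP. For this saddle point the calculation finds a barrier in electronic energy above the separated molecules at ωB97M-V/def2-TZVP//B3LYP-D3(BJ)/def2-SVP in the gas phase that comes to 17.6 kcal/mol. On the height of the climb, the blind forecast of 18.0 kcal/mol for the barrier in electronic energy above the separated molecules at ωB97M-V/def2-TZVP//B3LYP-D3(BJ)/def2-SVP in the gas phase lies 0.4 kcal/mol over the calculated value and counts as a hit. The product side comes out with a reaction energy of -18.6 kcal/mol in electronic energy between the separate, relaxed molecules of the two sides at ωB97M-V/def2-TZVP//B3LYP-D3(BJ)/def2-SVP in the gas phase. The blind forecast of -10.0 kcal/mol for the reaction energy in electronic energy between the separate, relaxed molecules of the two sides at ωB97M-V/def2-TZVP//B3LYP-D3(BJ)/def2-SVP in the gas phase lies 8.6 kcal/mol over the calculated value.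

From where else can the count begin? The same saddle point also has a barrier in electronic energy above the complex of the two partners at ωB97M-V/def2-TZVP//B3LYP-D3(BJ)/def2-SVP in the gas phase that comes to 23.2 kcal/mol.

Next, the level of theory, with the geometries left untouched: keeping the structures of the saddle point and of the minima on both sides as B3LYP-D3(BJ)/def2-SVP gave them, the barrier in electronic energy above the separated molecules in the gas phase is 13.4 kcal/mol at B3LYP-D3(BJ)/def2-SVP, 12.6 kcal/mol at B3LYP-D3(BJ)/6-31G(d), 13.7 kcal/mol at PBE0-D3(BJ)/def2-TZVP, 16.8 kcal/mol at ωB97X-D/def2-SVP and 17.6 kcal/mol at ωB97M-V/def2-TZVP. Against the geometry's own level, in electronic energy in the gas phase, the change from B3LYP-D3(BJ)/def2-SVP to ωB97X-D/def2-SVP//B3LYP-D3(BJ)/def2-SVP raises the barrier, counted from the separated molecules, by 3.4 kcal/mol. For another functional, in electronic energy in the gas phase, the change from B3LYP-D3(BJ)/def2-SVP to PBE0-D3(BJ)/def2-TZVP//B3LYP-D3(BJ)/def2-SVP moves the barrier, counted from the separated molecules, by 0.3 kcal/mol, which counts as about the same.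

Finally the medium. With a continuum around the molecules, going from the gas phase to the SMD (solvation model based on density) continuum model of toluene at B3LYP-D3(BJ)/def2-SVP, in electronic energy, moves the barrier, counted from the separated molecules, by 0.3 kcal/mol, which counts as about the same. For the other solvent, going from the gas phase to the SMD (solvation model based on density) continuum model of acetonitrile at B3LYP-D3(BJ)/def2-SVP, in electronic energy, moves the barrier, counted from the separated molecules, by 1.0 kcal/mol, which counts as about the same.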